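In the step `FC(F)(F)[C:5]#[CH:9].CO[B:2](OC)[Cl:8]>>CO[B:2](OC)/[CH:9]=[C:5](/C(F)(F)F)[Cl:8]`, how far have C9-B2, C5-Cl8 and B2-Cl8 come at the transition state, and how high does that point lie?

As drawn, from left to right, this step is a haloboration of an alkyne, boron and the halogen adding to one side over four centres.

Here partner A is `[CH:9]#[C:5]C(F)(F)F`, which bears C5 and C9, and partner B is `CO[B:2]([Cl:8])OC`, which bears B2 and Cl8. The answer starts from the drawn structures. C9 is the end carbon of the alkyne and carries the hydrogen; C5 is the inner alkyne carbon and carries the trifluoromethyl group. B2 carries two methoxy groups and Cl8. On the product side B2 is bonded to C9, while Cl8 and the trifluoromethyl group are both bonded to C5. Two bonds form, C9-B2 and C5-Cl8, and one breaks, B2-Cl8. The triple bond C9-C5 drops to a double bond. Cl8 has to move from B2 to C5, so the shape of the path is the opening question: does it pass through an intermediate? The calculation finds that the path runs in one stage.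

Next comes the geometry of the saddle point. The optimised structure has 1.82 Å for C9-B2 and 2.45 Å for C5-Cl8 and 2.04 Å for B2-Cl8 at the transition state. For scale, the calculation also has a B2-Cl8 distance of 1.80 Å at the reactant end of the path, a C9-B2 distance of 1.58 Å at the product end of the path and a C5-Cl8 distance of 1.75 Å.

Distances alone leave the progress of each bond open. In what comes next, by bond order is meant the Wiberg bond order in the IAO basis, by charge the IAO charge, at B3LYP-D3(BJ)/def2-SVP. Which of the two new bonds has come further? C9-B2 is further along than C5-Cl8 at the transition state, because the bond order of C9-B2 at the transition state, 0.48, is larger than that of C5-Cl8, 0.23. Bond by bond, C9-B2 stands at 51% of its change in bond order at the transition state, C5-Cl8 stands at 23% of its change in bond order and B2-Cl8 stands at 40% of its change in bond order. Where between reactant and product does this point lie? On average the three forming and breaking bonds stand at 38% of their change in bond order, and the transition state is early.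

Which partner gives electrons on the way there? Partner A has given up 0.16 e of charge at the transition state, and partner B has taken up 0.16 e of charge at the transition state.

Now the height of the saddle point. Here the level is ωB97M-V/def2-TZVP//B3LYP-D3(BJ)/def2-SVP in the gas phase, energies are told in electronic energy with zero-point energy and a barrier is measured from the separated molecules, save where something else is named. For this step the calculation gives a 36.3 kcal/mol barrier in electronic energy with zero-point energy above the separated molecules at ωB97M-V/def2-TZVP//B3LYP-D3(BJ)/def2-SVP in the gas phase.

What does it cost to bend each partner into shape? The electronic distortion energy of partner A at B3LYP-D3(BJ)/def2-SVP in the gas phase, 12.7 kcal/mol, is smaller than that of partner B, 31.9 kcal/mol. With the interaction between the bent partners included, the 12.7 kcal/mol of electronic energy to distort partner A, the 31.9 kcal/mol of electronic energy to distort partner B and the electronic interaction energy of -13.4 kcal/mol between them add up to the barrier of 31.2 kcal/mol in electronic energy above the separated molecules at B3LYP-D3(BJ)/def2-SVP in the gas phase.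

Where does the step end? Computed, it closes with a -17.7 kcal/mol reaction energy in electronic energy with zero-point energy between the separate, relaxed molecules of the two sides at ωB97M-V/def2-TZVP//B3LYP-D3(BJ)/def2-SVP in the gas phase.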